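On seeing `CC(=O)/[CH:7]=[C:8](\[NH2:1])[C:3](C)=O` and `CC(=O)[CH:7]([C-:8]=[NH2+:1])[C:3](C)=O`, the forecaster thought of a shift of an acetyl group from one carbon of a double bond to its neighbour. The drawn structures show what has to happen. C8 bears the amino nitrogen N1 and the acetyl carbon C3, and it is joined to C7 by a double bond. C7 bears a hydrogen and the other acetyl group. The bond C8-C3 breaks and the bond C3-C7 forms, so C7 ends with two acetyl groups. C8 is left with a formal negative charge beside a formally positive N1. The three atoms C3, C7 and C8 make up a ring of three atoms at the transition state.

The forecaster reasoned that the migrating carbon would have to carry two partial bonds at once. It reasoned that the carbonyl group of the migrating acetyl would be twisted away from its conjugation with the enamine part. The forecaster judged the product to be much less stable than the starting enaminone, because the conjugation of the amino group would be lost, though it mistakenly took this conjugation to extend to both carbonyl groups, when the nitrogen lone pair reaches only the one on C7. The remaining carbon should then be supported only by the lone pair of the neighbouring nitrogen. The forecaster concluded that the transition state should look like the product and lie late on the path. The amino group was thought to help by feeding electron density into the carbon being vacated, but the forecaster expected this help to fall short of the loss. For the barrier the forecaster assumed the range of a thermal acyl shift that has no low-energy product to fall into. For the geometry the forecaster pictured the forming bond as a stretched single bond, and it expected the breaking bond to be considerably lengthened.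

The geometry of the saddle point comes first. For the new bond the calculation gives C3-C7 at 1.70 Å at the transition state, against C3-C7 at 1.55 Å at the product end of the path. On this length, the blind forecast of 1.85 Å for C3-C7 at the transition state is 0.15 Å longer than the calculated value and counts as a hit. For the bond that is given up the calculation gives C8-C3 at 1.80 Å, against C8-C3 at 1.52 Å at the reactant end of the path. On this length, the blind forecast of 2.05 Å for C8-C3 at the transition state is 0.25 Å longer than the calculated value.

The next question is how far the two bonds have come at the saddle point. In what follows, by bond order is meant the Wiberg bond order in the IAO basis, by charge the IAO charge, at B3LYP-D3(BJ)/def2-SVP. According to the calculation, C3-C7 has covered 70% of the way to its product bond order at the transition state, while C8-C3 has covered 48% of the way to its product bond order. By the same count, the two forming and breaking bonds have made 59% of their change in bond order on average. On the position of the saddle point along the path, the blind forecast that the transition state would be late does not hold: the saddle point is central.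

What remains is the height of the saddle point. For the energies, barriers are counted from the minimum at the reactant end of the path; unless something else is named they are given in electronic energy, in the gas phase, at ωB97M-V/def2-TZVP//B3LYP-D3(BJ)/def2-SVP. The calculation gives a 62.5 kcal/mol barrier in electronic energy above the minimum at the reactant end of the path at ωB97M-V/def2-TZVP//B3LYP-D3(BJ)/def2-SVP in the gas phase. On this height, the blind forecast of 55.0 kcal/mol for the barrier in electronic energy above the minimum at the reactant end of the path at ωB97M-V/def2-TZVP//B3LYP-D3(BJ)/def2-SVP in the gas phase lies 7.5 kcal/mol under the calculated value.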